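What does it take for `COC(=O)[C:7]1=[C:3](C(=O)C(F)(F)F)[C@@H:4]2O[C@H:8]1[CH:9]=[CH:2]2>>COC(=O)[C:7]#[C:3]C(=O)C(F)(F)F.o1[cH:4][cH:2][cH:9][cH:8]1` to go?

Two bonds have to be broken, C4-C3 and C8-C7, and nothing has to be made between atoms that start apart. Let us read the reactant, `COC(=O)[C:7]1=[C:3](C(=O)C(F)(F)F)[C@H:4]2[CH:2]=[CH:9][C@@H:8]1O2`, slowly. C4 and C8 are the two bridgeheads, and each carries one hydrogen. Three bridges join them. One is a single oxygen atom, another runs through C3 and C7, and the third runs through C2 and C9. Walk along the carbons alone, C4, C3, C7, C8, C9, C2 and back to C4, and you have gone round a six-membered ring. Each ring that holds the oxygen has five members. The double bond C7-C3 bears the substituents: the ester group stands on C7 and the trifluoroacetyl group on C3. The other double bond, C9-C2, joins two carbons that each carry one hydrogen.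

Now cut the two bonds. C3 and C7 leave the skeleton as one piece, and they keep their substituents. C7-C3 rises to a triple bond, which gives `COC(=O)C#CC(=O)C(F)(F)F`, an alkyne with the ester group at one end and the trifluoroacetyl group at the other. The remaining ring atoms, C4, C2, C9, C8 and the oxygen, stay joined as a five-membered ring. Each of C4 and C8 is left with one carbon neighbour. C4-C2 and C9-C8 gain double-bond character, and C2-C9 drops to a single bond as drawn, which gives furan, `c1ccoc1`. The oxygen keeps both its bonds to carbon from start to end. One molecule enters and two leave. How high does the saddle point between them stand?

No structure was relaxed in a solvent: each number there rests on single points at the gas-phase geometries and is set against the gas phase; energies are electronic, at B3LYP-D3(BJ)/def2-SVP, the barrier counted from the minimum at the reactant end of the path; 0.5 kcal/mol or less counts as about the same. The calculation gives this step a barrier of 26.7 kcal/mol in the gas phase. In the conductor-like model acetonitrile lowers the barrier by 3.4 kcal/mol and toluene lowers it by 1.7 kcal/mol. In SMD acetonitrile lowers the barrier by 3.3 kcal/mol and toluene lowers it by 1.5 kcal/mol. The conductor-like model and SMD lie within 0.5 kcal/mol of each other in the barrier, for each solvent. By charge is meant the IAO charge. The labelled atoms are the carbons C2, C3, C4, C7, C8 and C9 as drawn: C4-C3 and C8-C7 break, C7-C3 rises to a triple bond, C4-C2 and C9-C8 gain double-bond character, and C2-C9 drops to a single bond. Signs aside, the labelled atoms bear about as much charge at the transition state as at the reactant end of the path. Of every 100 steps computed alike whose labelled atoms bear about as much charge, signs aside, at the transition state, acetonitrile in the conductor-like model lowers the barrier in 46, leaves it about the same in 36 and raises it in 18: this step is one of the 46 with the lower barrier; in SMD acetonitrile lowers this step's barrier. For steps of this kind the more reliable ωB97M-V/def2-TZVP puts the gas-phase barrier about 6 kcal/mol higher than B3LYP-D3(BJ)/def2-SVP does, which would make it about 33 kcal/mol for this step.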